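`C/[N:9]=[C:6](\C(F)(F)F)[O:8][c:7]1ccc(C2CC2)cc1>>C[N:9]([C:6](C(F)(F)F)=[O:8])[c:7]1ccc(C2CC2)cc1`

`C/[N:9]=[C:6](\C(F)(F)F)[O:8][c:7]1ccc([N+](=O)[O-])cc1>>C[N:9]([C:6](C(F)(F)F)=[O:8])[c:7]1ccc([N+](=O)[O-])cc1`

The pair shown is made of two reactions of a single class: from left to right as drawn, a Chapman rearrangement each time.

The cyclopropyl member and the nitro member share one reacting core, and the labels C6, O8, N9 and C7 mark the same atoms in each. The left-hand side of each reaction is a single molecule: the benzene ring is joined through its ring carbon C7 to O8, and O8 is joined to C6. C6 bears a trifluoromethyl group and is double-bonded to N9, which carries a methyl group. The right-hand side is again a single molecule, an amide: N9 is bonded to the ring carbon C7, the methyl group and C6, and O8 is the carbonyl oxygen on C6. The new bond is C7-N9, and C7-O8 is lost. C6-N9 drops to a single bond, and O8-C6 rises to a double bond.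

The one group that is changed is the substituent on the benzene ring: a cyclopropyl group in the cyclopropyl member, a nitro group in the nitro member. On both sides of each reaction, this group stands on the ring carbon para to C7. That ring carbon is neither an atom whose bonds change nor a neighbour of one: two ring carbons lie between it and C7 in either direction around the ring.

Only the kind of energy changes; level and medium stay B3LYP-D3(BJ)/def2-SVP and the gas phase; reaction energies are ranked with their signs, the more negative being the lower, and not ranked at 1.0 kcal/mol or less apart; the same structures, optimised at B3LYP-D3(BJ)/def2-SVP, are used for both kinds of energy, and the harmonic frequencies come from that level; a reaction energy is, for both members, the difference between the reactant and the product, each at its lowest located minimum, left-hand side subtracted from right-hand side; zero-point correction means adding, for each molecule, the energy that its harmonic vibrations keep at absolute zero. The cyclopropyl member's reaction energy in electronic energy amounts to -22.2 kcal/mol, the nitro member's to -19.8 kcal/mol: the cyclopropyl member is lower in reaction energy by 2.4 kcal/mol. In the zero-point-corrected energy the cyclopropyl member shows a reaction energy of -21.7 kcal/mol, the nitro member one of -19.5 kcal/mol; the cyclopropyl member's reaction energy is the lower of the two, by 2.2 kcal/mol. On paper, the nitro member's reaction forwards and the cyclopropyl member's backwards add up to an exchange, whose energy is the nitro member's reaction energy less the cyclopropyl member's. The shifts from electronic energy to the zero-point-corrected energy are +0.5 kcal/mol (the cyclopropyl member) and +0.3 kcal/mol (the nitro member); the difference was +2.4 kcal/mol and becomes +2.2 kcal/mol: a change of 0.2 kcal/mol. From 132 reactions of this class 178 pairs were formed and counted: a pair's difference changes by a median of 0.1 kcal/mol, against 0.6 kcal/mol for a reaction energy alone, both as sizes; in eight pairs out of ten the change is 0.2 kcal/mol or less; 67 pairs can be ranked in electronic energy, and in the zero-point-corrected energy the ranking is unchanged in 63, reversed in none and lost, as too close, in 4; this pair was itself counted. Looking ahead to the next pair of this class, no correction is applied: the difference in electronic energy is taken over in the zero-point-corrected energy, and eight times out of ten that misses by 0.2 kcal/mol or less; the lower member stays the lower in 63 of 67 pairs that can be ranked; the 0.1 kcal/mol of a difference compares with 0.6 kcal/mol for a reaction energy on its own: at least double; agreement between the two settings is counted; the accuracy of the harmonic treatment is a separate matter. This pair: a change of 0.2 kcal/mol in the difference, within the 0.2 kcal/mol that covers eight pairs in ten; in electronic energy as in the zero-point-corrected energy, the lower reaction energy belongs to the cyclopropyl member.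

How often such an estimate holds was counted on some computed cases of the class; for further cases it may hold less often.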